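`FC(F)(F)[C:1]([CH:3]=[C:10]=[O:5])=[O:4].C1C[C:9](=[O:6])C1`

The question is this: what does the exchange of the propyl group on C1 for a trifluoromethyl group do to the barrier and to the transition state of the reaction `FC(F)(F)[C:1]([CH:3]=[C:10]=[O:5])=[O:4].C1C[C:9](=[O:6])C1>>FC(F)(F)[C:1]1=[CH:3][C:10](=[O:5])[O:6][C:9]2(CCC2)[O:4]1`? The group sits directly on C1, which carries O4 and is joined through C3 to the ketene carbon C10. In the propyl member, `CCC[C:1](=[O:4])[CH:3]=[C:10]=[O:5]` takes the place of `[O:5]=[C:10]=[CH:3][C:1](=[O:4])C(F)(F)F`, and the partner `[O:6]=[C:9]1CCC1` is the same in both. No new bond forms at C1 itself. Its neighbour O4 forms the new bond O4-C9, C10 forms the new bond C10-O6, C1-C3 rises to a double bond, and C9-O6, C1-O4 and C3-C10 drop to single bonds. The product `O=C1C=C(C(F)(F)F)OC2(CCC2)O1` holds a new six-membered ring that shares one carbon with the four-membered ring.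

The forecaster pictured O6 attacking the electrophilic C10, with negative charge collecting over O4, C1 and C3. It reasoned that a propyl group on C1 would slightly destabilise that charge. It reasoned that a trifluoromethyl group would pull electron density from C1 and would make C10 more electrophilic toward O6. The forecaster expected the trifluoromethyl member to have the lower barrier and guessed a definite size for the gap.

What follows is electronic energy at ωB97M-V/def2-TZVP on geometries from B3LYP-D3(BJ)/def2-SVP in the gas phase wherever nothing else is named, with each barrier counted from the separated molecules. As to the direction of the effect, the blind forecast that the trifluoromethyl member would have the lower barrier holds: the barrier in electronic energy above the separated molecules at ωB97M-V/def2-TZVP//B3LYP-D3(BJ)/def2-SVP in the gas phase for the trifluoromethyl member, 0.5 kcal/mol, is lower than that for the propyl member, 2.1 kcal/mol. The blind forecast of 4.0 kcal/mol for the gap by which the trifluoromethyl member would lie below the other, both barriers taken in electronic energy above the separated molecules at ωB97M-V/def2-TZVP//B3LYP-D3(BJ)/def2-SVP in the gas phase, came out 2.4 kcal/mol too large. Computed from one member to the other, the barrier in electronic energy above the separated molecules at ωB97M-V/def2-TZVP//B3LYP-D3(BJ)/def2-SVP in the gas phase of the propyl member lies 1.6 kcal/mol above that of the trifluoromethyl member.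

Next come the two transition states, one bond at a time. Bond orders are Wiberg bond orders in the IAO basis, at B3LYP-D3(BJ)/def2-SVP. For the position on the path, the transition state is early in both members. C1 is joined directly to O4. The next bond to ask about is O4-C9. By distance, O4-C9 at the transition state of the trifluoromethyl member, 2.27 Å, is longer than that bond at the transition state of the propyl member, 2.22 Å, and by bond order, the share of its change in bond order that O4-C9 has made at the transition state of the trifluoromethyl member, 13%, and that at the transition state of the propyl member, 16%, are about the same.

C10 stands two bonds from C1, by way of C3. The bond to ask about now is C10-O6. In the optimised structures, C10-O6 at the transition state of the propyl member, 1.94 Å, is longer than that bond at the transition state of the trifluoromethyl member, 1.84 Å, and by bond order, the share of its change in bond order that C10-O6 has made at the transition state of the propyl member, 31%, is smaller than that at the transition state of the trifluoromethyl member, 38%.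

Within the trifluoromethyl member, C10-O6 at the transition state of the trifluoromethyl member, 1.84 Å, is shorter than O4-C9, 2.27 Å, and at the transition state of the trifluoromethyl member, C10-O6 is further along than O4-C9. In the propyl member, O4-C9 at the transition state of the propyl member, 2.22 Å, is longer than C10-O6, 1.94 Å. At the end of the step, the reaction energy in electronic energy between the separate, relaxed molecules of the two sides at ωB97M-V/def2-TZVP//B3LYP-D3(BJ)/def2-SVP in the gas phase for the propyl member, -30.3 kcal/mol, is lower than that for the trifluoromethyl member, -29.1 kcal/mol.

And the C10-O6 distance at the transition state beside the barrier?

In this pair the lower barrier in electronic energy above the separated molecules at ωB97M-V/def2-TZVP//B3LYP-D3(BJ)/def2-SVP in the gas phase goes with the shorter C10-O6 distance at the transition state.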